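Question: for the step `CC(C)Oc1ccc[c:3](-[c:5]2[n:1][o:7][c:4](=O)[o:2]2)c1>>CC(C)Oc1ccc[c:3]([N:1]=[C:5]=[O:2])c1.O=[C:4]=[O:7]`, which bonds change, how far has each come at the transition state, and how high is the barrier?

The forecaster's first thought on seeing the structures was that the weak nitrogen-oxygen bond N1-O7 would be the trigger.

As drawn, from left to right, this step is a loss of carbon dioxide from a dioxazolone to an isocyanate (the Lossen type).

As drawn, the five-membered ring holds C5, N1, O7, C4 and O2, and C4 also carries a carbonyl oxygen. The aryl carbon C3 is bonded to C5, and the isopropoxy group stands meta to C3 on the benzene ring. C3-N1 forms, and C3-C5, N1-O7 and C4-O2 break, so the aryl carbon moves from C5 to N1 while O7 and C4 leave in carbon dioxide. O2 stays on C5 in the isocyanate.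

The forecaster reasoned that nitrogen would become electron poor as N1-O7 stretched, and that the aryl group would shift across with its bonding pair. For the substituent, it reasoned that the meta alkoxy group would exert a mild inductive withdrawal at C3. The forecaster expected scant acceleration from that group. The forecaster expected a barrier typical of an unactivated aryl dioxazolone, since such a ring should need warming to decompose. At the transition state, C3 should bridge C5 and N1 with the new bond still long. The forecaster reasoned that N1-O7 would be substantially broken. C4-O2 should be only moderately stretched, since carbon dioxide should be released late in the motion. The forecaster concluded that the transition state would be central, with the forming bond and the departing carbon dioxide only partly developed.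

Now the calculation. The saddle point has a single imaginary frequency of 409i cm-1, and the path has a single stage. Which motions carry that mode? Of the stretching of the four forming and breaking bonds in the imaginary mode, N1-O7 makes up 43%, and of the stretching of the four forming and breaking bonds in the imaginary mode, C4-O2 makes up 37%. For the aryl carbon, of the stretching of the four forming and breaking bonds in the imaginary mode, C3-N1 makes up 19%, and of the stretching of the four forming and breaking bonds in the imaginary mode, C3-C5 makes up 1%.

Next, the geometry, starting with the new bond. In the isocyanate it finishes as C3-N1 measuring 1.40 Å at the product end of the path, and on the way there the optimised structure has C3-N1 measuring 2.15 Å at the transition state. The forecast of 2.05 Å for C3-N1 is 0.10 Å shorter than the calculated value and counts as a hit.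

The carbon-oxygen bond in the ring comes next, opening from C4-O2 measuring 1.38 Å at the reactant end of the path to C4-O2 measuring 2.11 Å at the transition state. The forecast of 1.60 Å for C4-O2 is 0.51 Å shorter than the calculated value.

Elsewhere in the structure, the ring goes from N1-O7 measuring 1.41 Å at the reactant end of the path to N1-O7 measuring 1.96 Å at the transition state. The link between the aryl ring and the heterocycle goes from C3-C5 measuring 1.46 Å at the reactant end of the path to C3-C5 measuring 1.53 Å at the transition state.

How far has each bond come? Bond orders are Wiberg bond orders in the IAO basis and charges are IAO charges, at B3LYP-D3(BJ)/def2-SVP. The bond being made shows a bond order of 0.17 for C3-N1 at the transition state, and the link to the aryl ring keeps a bond order of 0.85 for C3-C5. The bond order of C4-O2 at the transition state, 0.21, is smaller than that of N1-O7, 0.33. Two other carbon-oxygen bonds carry a bond order of 1.49 for C5-O2 at the transition state and a bond order of 1.68 for O7-C4. The charge on the oxygen that stays with the isocyanate runs from -0.30 e on O2 at the reactant end of the path to -0.47 e on O2 at the transition state. The charge on the oxygen that leaves in carbon dioxide runs from -0.21 e on O7 at the reactant end of the path to -0.31 e on O7 at the transition state.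

Expressed as progress, C3-N1 has made 15% of its change in bond order, and C3-C5 has made 20% of its change in bond order. For the two ring bonds, N1-O7 has made 67% of its change in bond order, and C4-O2 has made 79% of its change in bond order. On average the four forming and breaking bonds stand at 45% of their change in bond order, with a synchronicity of 0.59 at the transition state. The blind forecast that the transition state would be central holds: the saddle point is central. At the transition state, C3-N1 is less advanced than N1-O7, and C4-O2 is further along than C3-C5 at the transition state. In terms of sequence, along the path N1-O7 changes before C3-N1, and along the path C3-C5 lags behind C4-O2.

What remains is the energy. Barriers are counted from the minimum at the reactant end of the path; unless something else is named they are given in free energy (harmonic, 1 atm), in the gas phase, at ωB97M-V/def2-TZVP//B3LYP-D3(BJ)/def2-SVP. The whole step comes out with a -47.2 kcal/mol reaction energy in free energy (harmonic, 1 atm) between the minima at the two ends of the path at ωB97M-V/def2-TZVP//B3LYP-D3(BJ)/def2-SVP in the gas phase. For the climb to the saddle point, the calculation gives a barrier of 40.4 kcal/mol in free energy (harmonic, 1 atm) above the minimum at the reactant end of the path at ωB97M-V/def2-TZVP//B3LYP-D3(BJ)/def2-SVP in the gas phase. The blind forecast of 32.0 kcal/mol for the barrier in free energy (harmonic, 1 atm) above the minimum at the reactant end of the path at ωB97M-V/def2-TZVP//B3LYP-D3(BJ)/def2-SVP in the gas phase lies 8.4 kcal/mol under the calculated value.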